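Notes to self on the fork from `C/[C:4](N)=[N:2]/O[C:5](O)=[O:9]`. Reading the drawing: C4 carries a methyl group and an amino group and is double-bonded to N2. N2 carries an oxygen, and that oxygen is bonded to C5. C5 in turn carries a hydroxyl group and the carbonyl oxygen O9. In the labelling used for path 1 the same molecule reads `C/[C:4](=[N:2]/[O:1][C:5](=O)O)[NH2:3]`, where N3 is the amino nitrogen on C4 and O1 is the oxygen that links N2 to C5.

Path 2 is a ring closure, `C/[C:4](N)=[N:2]/O[C:5](O)=[O:9]>>C[C:4]1(N)[O:9][C:5]2(O)O[N:2]21`. C5-N2 forms and C4-O9 forms. C5-O9 drops to a single bond and C4-N2 drops to a single bond. The product `C[C:4]1(N)[O:9][C:5]2(O)O[N:2]12` is bicyclic as drawn: a ring of four atoms and a ring of three atoms share the C5-N2 edge. The reacting atoms form a ring of four atoms at the saddle point.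

Path 1 is a fragmentation, `C/[C:4](=[N:2]/[O:1][C:5](=O)O)[NH2:3]>>C[C-:4]=[N+:2]=[O:1].O=[C:5](O)[NH2:3]`. C5-N3 forms, C4-N3 breaks and C5-O1 breaks. Two molecules come out, `C[C-]=[N+]=O` and `NC(=O)O`. The reacting atoms form a ring of five atoms at the saddle point.

What would one expect from the drawings alone? The forecaster reasoned that the amino nitrogen would be a good nucleophile placed close to the carbonyl carbon. It reasoned that both fragments of path 1 would be well stabilised closed-shell molecules. The forecaster pictured an orderly cyclic transfer that should be accessible. For path 2 the forecaster argued that a closure of two double bonds onto each other would lack a good orbital route and a leaving group. It thought that the small fused rings would put the product far up in energy, and that the saddle point would already carry much of that penalty. The forecaster expected that path 1 would have the lower barrier by a clear gap.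

Convention for everything below: energies are given in electronic energy at ωB97M-V/def2-TZVP//B3LYP-D3(BJ)/def2-SVP in the gas phase, unless something else is named, and a barrier is counted from the minimum at the reactant end of the path. On the ranking, the blind forecast that path 1 would have the lower barrier does not hold: the barrier in electronic energy above the minimum at the reactant end of the path at ωB97M-V/def2-TZVP//B3LYP-D3(BJ)/def2-SVP in the gas phase on path 1, 64.4 kcal/mol, is higher than that on path 2, 56.4 kcal/mol. The blind forecast of 18.0 kcal/mol for the gap by which path 1 would lie below the other, both barriers taken in electronic energy above the minimum at the reactant end of the path at ωB97M-V/def2-TZVP//B3LYP-D3(BJ)/def2-SVP in the gas phase, came out 26.0 kcal/mol too large.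

Now each saddle point on its own. For how far the bonds have come, the bond orders are of Wiberg's kind, in the IAO basis, at B3LYP-D3(BJ)/def2-SVP. The optimised structure for the ring closure shows lengths of 1.48 Å for C5-N2 and 1.96 Å for C4-O9 at the transition state of path 2. In terms of progress, the two forming bonds have made 67% of their change in bond order on average. As for the sequence, at the transition state of path 2, C5-N2 is further along than C4-O9.

The fragmentation comes next, and its optimised saddle point has lengths of 1.45 Å for C5-N3 and 1.86 Å for C4-N3 and 2.34 Å for C5-O1 at the transition state of path 1. In bond-order terms, the three forming and breaking bonds have made 76% of their change in bond order on average. I give no sequence for these three bonds.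

Side by side: the transition state is late in both paths. On how evenly the bonds change, the synchronicity at the transition state of path 1, 0.90, is larger than that at the transition state of path 2, 0.67. For the two end points, the reaction energy in electronic energy between the minima at the two ends of the path at ωB97M-V/def2-TZVP//B3LYP-D3(BJ)/def2-SVP in the gas phase on path 1, 21.0 kcal/mol, is lower than that on path 2, 48.1 kcal/mol.

The verdict from the computed barriers: path 2 is favoured over path 1, of the paths computed. The size of the gap: the barrier in electronic energy above the minimum at the reactant end of the path at ωB97M-V/def2-TZVP//B3LYP-D3(BJ)/def2-SVP in the gas phase of path 2 lies 8.0 kcal/mol below that of path 1.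

Caveat to remember: only one of the two levels tried names this winner, so the level belongs beside the verdict. On the geometry's own level the ring closure comes to a barrier of 60.1 kcal/mol in electronic energy above the minimum at the reactant end of the path at B3LYP-D3(BJ)/def2-SVP in the gas phase on path 2. The fragmentation comes to a barrier of 57.3 kcal/mol in electronic energy above the minimum at the reactant end of the path at B3LYP-D3(BJ)/def2-SVP in the gas phase on path 1.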